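What changes when these two molecules join, and how far apart do the two sides of this step stand?

Look at the ring of five atoms in the reaction as drawn, `[CH2:1]=[N+:2]=[N-:5].c1ccc([C:3](c2ccccc2)=[S:9])cc1>>c1ccc([C:3]2(c3ccccc3)[N:5]=[N:2][CH2:1][S:9]2)cc1`: C1, N2, N5, C3 and S9. The step drawn here, read from left to right, is a 1,3-dipolar cycloaddition of a diazo compound to a thiocarbonyl group. The other way round in which these two partners could join is not computed here, so this calculation says nothing on which way round is preferred.

On the left stand two separate molecules. The first is diazomethane, a chain of three heavy atoms: C1 at its methylene end with two hydrogens, N2 in the middle with a formal positive charge, and N5 at the other end with a formal negative charge. C1-N2 and N2-N5 are drawn as double bonds. The second molecule is thiobenzophenone, in which C3 carries two phenyl rings and a double bond to S9. On the right stands one molecule, a ring holding one sulfur, two nitrogens and two carbons, with no formal charge anywhere in the drawing. Two bonds form. C1-S9 is a new bond from the methylene end of the first molecule to the sulfur of the second. N5-C3 is a new bond from the terminal nitrogen of the first molecule to the carbon that bears the phenyl rings. Each partner also gives up a drawn double bond: C1-N2 drops to a single bond, and S9-C3 drops to a single bond.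

Both reaction energies are differences between the separate, relaxed molecules of the two sides, product side less reactant side; throughout this class two molecules become one; energies, geometries and harmonic frequencies alike come from B3LYP-D3(BJ)/def2-SVP, gas phase. This step has an electronic reaction energy of -22.8 kcal/mol; with zero-point energy it stands at -19.1 kcal/mol: a correction of +3.7 kcal/mol. Zero-point energy is what vibrations hold even at absolute zero; where two molecules join, part of their translation and rotation turns into new vibrations, which add to the product side's zero-point energy. Over all 22,029 computed steps in which two molecules become one, whatever their class, none larger than 28 non-hydrogen atoms, the corrections have their median at +4.5 kcal/mol; +3.4 kcal/mol to +5.6 kcal/mol holds four in five; without a class to go by, the estimate is the electronic reaction energy plus 4.5 kcal/mol, give or take 1.1 kcal/mol. That margin comes from the classes counted, most of them cycloadditions, and holds less often outside them. In this one class 71 steps are counted: median correction +4.0 kcal/mol, four fifths of them between +3.4 kcal/mol and +4.7 kcal/mol; this step's own correction lies inside that range. The class's rule gives a further step's reaction energy with zero-point energy as its electronic reaction energy plus 4.0 kcal/mol, give or take 0.7 kcal/mol (how far that range reaches from its median); it is the correction's spread that the margin measures: how accurate the reaction energy is at this level is another matter. The coarser rule, worked on this step, gives -18.3 kcal/mol where the calculation has -19.1 kcal/mol: 0.8 kcal/mol apart, inside the coarser rule's margin of 1.1 kcal/mol. The class's rule, worked likewise: -22.8 kcal/mol plus 4.0 kcal/mol gives -18.8 kcal/mol, 0.3 kcal/mol from the computed -19.1 kcal/mol, inside the class's margin of 0.7 kcal/mol; of the two the class's rule lands nearer. B3LYP-D3(BJ)/def2-SVP puts this step's electronic reaction energy too high: on the same geometries ωB97M-V/def2-TZVP gives -30.3 kcal/mol.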